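Look at the reaction as drawn, and begin with the groups that sit on the reacting atoms: `C[CH:9]=[C:7]=O.CC(C)[CH:8]=[O:4]>>CC(C)[C@H:8]1[C@H:9](C)[C:7](=O)[O:4]1`. As drawn, from left to right, this step is a [2+2] cycloaddition of a ketene with a carbonyl compound to a beta-lactone.

Take the left-hand molecule, the ketene `C[CH:9]=[C:7]=O`. What sits on its reacting atoms? C9 carries a methyl group and one hydrogen, and a double bond joins it to C7. C7 carries no hydrogen: it has two double bonds, one to C9 and one to an oxygen that bears no label. Now the partner, the aldehyde `CC(C)[CH:8]=[O:4]`. C8 carries an isopropyl group and one hydrogen, and a double bond joins it to O4, which has no other neighbour.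

Which bonds have to change? Two bonds form, both between the molecules. C9-C8 is the new carbon-carbon bond, and C7-O4 is the new carbon-oxygen bond. Inside the molecules, C9-C7 drops to a single bond, and C8-O4 drops to a single bond. What happens to the substituents? The methyl group stays on C9, the isopropyl group stays on C8, and each of these two carbons keeps its hydrogen. The unlabelled oxygen stays double-bonded to C7. Nothing leaves: every atom of both molecules is present in the product.

What is new in the product `CC(C)[C@@H:8]1[O:4][C:7](=O)[C@H:9]1C`? It has a four-membered ring made of C7, C9, C8 and O4. C7 now bears the ring oxygen O4 beside its carbonyl oxygen, and C8 and C9 are drawn as stereocentres.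

Counted from the separated molecules: electronic energies, gas phase, geometries from B3LYP-D3(BJ)/def2-SVP throughout. Between B3LYP-D3(BJ)/def2-SVP and ωB97M-V/def2-TZVP this step's barrier moves by +3.6 kcal/mol: from 18.9 kcal/mol to 22.5 kcal/mol. The 357 steps of its class computed alike show +4.8 kcal/mol in the median for that change, eight of ten between +3.5 kcal/mol and +6.6 kcal/mol: this step lies inside that span. Add the class's median to a barrier at B3LYP-D3(BJ)/def2-SVP: in eight of ten or more of these steps the sum lay within 1.8 kcal/mol of the barrier at ωB97M-V/def2-TZVP; on a next step of the class allow for as much. For this step too the sum came within the allowance: 23.7 kcal/mol, 1.2 kcal/mol from its barrier at ωB97M-V/def2-TZVP.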